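Student: If somebody sees only the drawn structures of this cycloaddition, how close can they come to the barrier and to the geometry at the saddle point?

Let us begin with what the forecaster could see. It had the two reactants, the product, the list of bonds that change, and the level and medium of the calculation. It had no energy, no distance and no bond order. The whole step is `C[C:5](=[CH2:8])[CH:6]=[O:9].C1C[CH:2]=[CH:4]O1>>C[C:5]1=[CH:6][O:9][C@@H:2]2CCO[C@@H:4]2[CH2:8]1`. To fix the names, partner A is `[CH2:8]=[C:5](C)[CH:6]=[O:9]`, which bears C5, C6, C8 and O9, and partner B is `[CH:2]1=[CH:4]OCC1`, which bears C2 and C4. Reading the drawing, C8-C4 forms and O9-C2 forms, so a new ring closes onto the ring that partner B already has. Within partner A, C8-C5 drops to a single bond, C6-O9 drops to a single bond, and C5-C6 rises to a double bond. Within partner B, C4-C2 drops to a single bond. At the saddle point the reacting atoms form a ring of six atoms, and the arrangement is endo.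

Now the reasoning. The forecaster pictured the aldehyde as the electron-poor four-atom component and the cyclic enol ether as the electron-rich two-atom one. It reasoned that the main orbital interaction would run from the filled orbital of the enol ether into the empty orbital of the aldehyde. The forecaster thought that this empty orbital would be largest on the methylene carbon, and, mistakenly, that the filled one would be largest on C4 (in an enol ether it is largest on the alkene carbon farther from the oxygen, here C2). The carbon-carbon bond was therefore expected to be the more developed of the two new bonds, and the carbon-oxygen contact was expected to remain long. The forecaster argued that the methyl group on C5 would make the empty orbital a poorer match, so that the barrier should be neither very small nor very large. With only one new bond developed, the transition state should lie early on the path.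

Then the calculation, starting with geometry. The optimised saddle point has a C8-C4 distance of 2.03 Å at the transition state. On that carbon-carbon contact: the forecast of 2.05 Å for C8-C4 is 0.02 Å longer than the calculated value and counts as a hit. The second new contact shows an O9-C2 distance of 2.19 Å. The forecast of 2.55 Å for O9-C2 is 0.36 Å longer than the calculated value. For scale, the finished ring has a C8-C4 distance of 1.52 Å at the product end of the path and an O9-C2 distance of 1.43 Å.

How far have the bonds come at that point? A convention is needed here: bond orders are Wiberg bond orders in the IAO basis and charges are IAO charges, at B3LYP-D3(BJ)/def2-SVP. By that measure, C8-C4 stands at 46% of its change in bond order at the transition state, and O9-C2 stands at 30% of its change in bond order. Across both, the two forming bonds have made 38% of their change in bond order on average. As to the position of the saddle point along the path, the blind forecast that the transition state would be early holds: the transition state is early.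

Finally the height of the climb. Throughout, energies are given in electronic energy with zero-point energy at PBE0-D3(BJ)/def2-TZVP//B3LYP-D3(BJ)/def2-SVP in the gas phase, unless something else is named, and a barrier is counted from the complex of the two partners. Computed on these structures, the step has a 25.4 kcal/mol barrier in electronic energy with zero-point energy above the complex of the two partners at PBE0-D3(BJ)/def2-TZVP//B3LYP-D3(BJ)/def2-SVP in the gas phase. Set against this value, the blind forecast of 17.5 kcal/mol for the barrier in electronic energy with zero-point energy above the complex of the two partners at PBE0-D3(BJ)/def2-TZVP//B3LYP-D3(BJ)/def2-SVP in the gas phase lies 7.9 kcal/mol under the calculated value. For steps of this kind the more reliable ωB97M-V/def2-TZVP puts the barrier about 6 kcal/mol higher than PBE0-D3(BJ)/def2-TZVP does.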